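Notes to self: the azide plus acrylate fork, read from the drawings. In `Clc1ccc([N:2]=[N+:8]=[N-:1])cc1` the chloro-substituted aryl ring sits on N2, N8 is the middle nitrogen with the formal plus charge, and N1 at the end of the chain carries the formal minus charge and no group at all. In `COC(=O)[CH:9]=[CH2:4]` the ester group sits on C9, and C4 is the bare methylene end of the double bond C4-C9.

The two molecules can line up in two ways, and each way forms two bonds between the chain ends of the azide and the alkene carbons. First way, the substituted carbon at terminal nitrogen path: `Clc1ccc([N:2]=[N+:8]=[N-:1])cc1.COC(=O)[CH:9]=[CH2:4]>>COC(=O)[C@H:9]1[N:1]=[N:8][N:2](c2ccc(Cl)cc2)[CH2:4]1`. Here N2-C4 forms and N1-C9 forms, and the ester-bearing carbon ends up on the terminal nitrogen. Second way, the substituted carbon at substituted nitrogen path: `Clc1ccc([N:2]=[N+:8]=[N-:1])cc1.COC(=O)[CH:9]=[CH2:4]>>COC(=O)[C@@H:9]1[N:2](c2ccc(Cl)cc2)[N:8]=[N:1][CH2:4]1`. Here N2-C9 forms and N1-C4 forms, and the ester-bearing carbon ends up right beside the aryl-bearing nitrogen. Each product is a five-membered ring of N1, N8, N2, C4 and C9. In each drawing the alkene bond drops to a single bond, and so does N2-N8.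

Which way should it go, judging from the structures alone? The forecaster reasoned that the azide would be the nucleophilic partner and the acrylate the electrophilic one. The forecaster mistook N1 for the electron-rich end, which in an azide is the substituted nitrogen, here N2. On that mistaken view, N2 should be the poorer end, with its lone-pair density drawn into the chloroaryl ring. The forecaster judged that C4 would be the most electrophilic position of the acrylate. The ester group should pull density away from that end and should stabilise negative character at C9. The strongest bonding interaction at the transition state should then come from pairing N1 with C4. The substituted carbon at terminal nitrogen path would force N1 onto the less electrophilic C9 and would leave the supposedly poorer N2 on C4. That supposed mismatch should raise its barrier. The forecaster assumed that the ester conjugation would be similar in the two transition states. The forecaster expected that the substituted carbon at substituted nitrogen path would have the lower barrier.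

The level is ωB97M-V/def2-TZVP//B3LYP-D3(BJ)/def2-SVP in the gas phase, the energies are given in electronic energy and a barrier is counted from the separated molecules, unless something else is named. On the barriers: the blind forecast that the substituted carbon at substituted nitrogen path would have the lower barrier does not hold: the barrier in electronic energy above the separated molecules at ωB97M-V/def2-TZVP//B3LYP-D3(BJ)/def2-SVP in the gas phase on the substituted carbon at terminal nitrogen path, 16.2 kcal/mol, and that on the substituted carbon at substituted nitrogen path, 15.5 kcal/mol, are about the same.

Now the saddle points themselves. By bond order is meant the Wiberg bond order in the IAO basis, by charge the IAO charge, at B3LYP-D3(BJ)/def2-SVP. Each transition state holds the reacting atoms in a ring of five atoms, and each is s-cis at the ester. How long are the forming bonds? N1-C9 at the transition state of the substituted carbon at terminal nitrogen path, 2.21 Å, is longer than N2-C4, 2.06 Å. Over on the other path, N1-C4 at the transition state of the substituted carbon at substituted nitrogen path, 1.98 Å, is shorter than N2-C9, 2.21 Å. The transition state is early in both paths.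

Back to the energies, with the two barriers side by side: the barrier in electronic energy above the separated molecules at ωB97M-V/def2-TZVP//B3LYP-D3(BJ)/def2-SVP in the gas phase of the substituted carbon at substituted nitrogen path and that of the substituted carbon at terminal nitrogen path lie 0.7 kcal/mol apart, which counts as about the same. The substituted carbon at substituted nitrogen path and the substituted carbon at terminal nitrogen path lie too close to name a winner.

What about the charges at the two saddle points? Start with the azide ends. At the ring-bearing end, the charge on N2 at the transition state of the substituted carbon at terminal nitrogen path, -0.15 e, is more positive than that at the transition state of the substituted carbon at substituted nitrogen path, -0.18 e. At the terminal end, the charge on N1 at the transition state of the substituted carbon at terminal nitrogen path, -0.13 e, and that at the transition state of the substituted carbon at substituted nitrogen path, -0.13 e, are about the same. The alkene carbons come next, one pair per path. The calculation has -0.21 e on C4 at the transition state of the substituted carbon at terminal nitrogen path, beside -0.21 e on C9. The partner pair is -0.17 e on C9 at the transition state of the substituted carbon at substituted nitrogen path, beside -0.25 e on C4.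

And the two products, measured against the separate starting molecules? For the overall reaction, the reaction energy in electronic energy between the separate, relaxed molecules of the two sides at ωB97M-V/def2-TZVP//B3LYP-D3(BJ)/def2-SVP in the gas phase on the substituted carbon at terminal nitrogen path, -28.5 kcal/mol, and that on the substituted carbon at substituted nitrogen path, -28.8 kcal/mol, are about the same. Last comes the level of the geometries themselves, where the barrier in electronic energy above the separated molecules at B3LYP-D3(BJ)/def2-SVP in the gas phase on the substituted carbon at substituted nitrogen path, 8.9 kcal/mol, is lower than that on the substituted carbon at terminal nitrogen path, 10.7 kcal/mol.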